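`CC[C:1](C(=O)OC)=[N+:9]=[N-:5].N#C[C:2](C#N)=[CH2:3]`

Let us draw the ring in which the bonds change: C1, N9, N5, C3 and C2, five atoms at the saddle point, with the ester carbonyl group turned s-trans to the C1-N9 bond. The reaction on the board is `CC[C:1](C(=O)OC)=[N+:9]=[N-:5].N#C[C:2](C#N)=[CH2:3]>>CC[C@:1]1(C(=O)OC)[N:9]=[N:5][CH2:3][C:2]1(C#N)C#N`. One partner is `CC[C:1](C(=O)OC)=[N+:9]=[N-:5]`. Its C1 carries an ethyl group and a methyl ester group, and a chain of two nitrogen atoms, N9 and then N5, hangs on it. The other partner is `N#C[C:2](C#N)=[CH2:3]`, where C2 carries two cyano groups and C3 is a methylene end.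

Now we read off what has to happen. C1-C2 forms and N5-C3 forms. C1-N9 drops to a single bond, and C2-C3 drops to a single bond as well. What comes out is `CC[C@:1]1(C(=O)OC)[N:9]=[N:5][CH2:3][C:2]1(C#N)C#N`, a ring with two adjacent nitrogen atoms joined by a double bond, and with C1 as a stereocentre.

Before we write any energy, we fix our convention: the level is B3LYP-D3(BJ)/def2-SVP in the gas phase and the energies are given in electronic energy, unless something else is named; a barrier is counted from the separated molecules. The saddle point and the minima on both sides are optimised at this level, and every other level we write down is a single point on those structures.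

What is open? How does the number for the barrier differ once we change the level? And what does the dispersion term contribute by itself?

We start with the dispersion term: at B3LYP-D3(BJ)/def2-SVP, in electronic energy, the D3(BJ) dispersion term lowers the barrier, counted from the separated molecules, by 10.6 kcal/mol.

Then the other levels, one name at a time. For the next one, in electronic energy in the gas phase, the change from B3LYP-D3(BJ)/def2-SVP to M06-2X/6-31G(d)//B3LYP-D3(BJ)/def2-SVP raises the barrier, counted from the separated molecules, by 1.4 kcal/mol. Going on along the board, in electronic energy in the gas phase, the change from B3LYP-D3(BJ)/def2-SVP to PBE0-D3(BJ)/def2-TZVP//B3LYP-D3(BJ)/def2-SVP raises the barrier, counted from the separated molecules, by 1.4 kcal/mol. For the remaining level, in electronic energy in the gas phase, the change from B3LYP-D3(BJ)/def2-SVP to ωB97X-D/6-311+G(d,p)//B3LYP-D3(BJ)/def2-SVP raises the barrier, counted from the separated molecules, by 4.3 kcal/mol.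

Now the barriers themselves, side by side for this one saddle point: the barrier in electronic energy above the separated molecules in the gas phase, always with the saddle point and the minima on both sides as optimised at B3LYP-D3(BJ)/def2-SVP, comes to 5.5 kcal/mol at B3LYP-D3(BJ)/def2-SVP, 16.1 kcal/mol at B3LYP/def2-SVP, 6.9 kcal/mol at M06-2X/6-31G(d), 6.8 kcal/mol at PBE0-D3(BJ)/def2-TZVP and 9.8 kcal/mol at ωB97X-D/6-311+G(d,p).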